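Which bonds have to be made and broken in `Clc1ccc([C:2]#[N+:1][S-:3])cc1.CO[C:4]#[C:6]C>>CO[c:4]1[c:2](-c2ccc(Cl)cc2)[n:1][s:3][c:6]1C`, and what barrier do two calculations give for that step?

Two bonds have to be made: C2-C4 and S3-C6. No bond has to be broken outright. Two bonds change their order instead, C2-N1 and C4-C6, and each of them is drawn as a triple bond on the left.

As drawn, from left to right, this step is a 1,3-dipolar cycloaddition of a nitrile sulfide to an alkyne.

Take the nitrile sulfide first, `Clc1ccc([C:2]#[N+:1][S-:3])cc1`. Its three-atom unit runs from C2 through N1 to S3. C2 is the carbon of the triple bond to N1, and it carries a para-chlorophenyl group. N1 sits in the middle and bears the formal positive charge. S3 is the terminal atom of the unit and bears the formal negative charge. The two ends of the unit are therefore C2 and S3, and these are the atoms that gain a new partner.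

Now the alkyne, `CO[C:4]#[C:6]C`. Its two carbons, C4 and C6, are joined by the triple bond, and its two ends differ. C4 bears a methoxy group through the oxygen atom, and C6 bears a methyl group. Neither carbon bears a hydrogen.

The pairing as drawn joins C2, the carbon with the aryl group, to C4, the carbon with the methoxy group. It joins S3 to C6, the carbon with the methyl group.

What is new in the product, `CO[c:4]1[c:2](-c2ccc(Cl)cc2)[n:1][s:3][c:6]1C`, is a five-membered isothiazole ring, closed by C2-C4 and S3-C6, and the formal charges on N1 and S3 are gone.

Both barriers are electronic energies in the gas phase, counted from the separated molecules, on geometries from B3LYP-D3(BJ)/def2-SVP.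

This step's barrier is 9.3 kcal/mol at B3LYP-D3(BJ)/def2-SVP and 12.3 kcal/mol at B3LYP-D3(BJ)/def2-TZVP: it moves by +3.0 kcal/mol.

For that change the class's median is +2.4 kcal/mol over 298 steps computed alike; eight of ten lie between +1.8 kcal/mol and +3.4 kcal/mol; this step lies inside that span.

What to allow for on a next step of this class computed alike: 1.0 kcal/mol around the barrier at B3LYP-D3(BJ)/def2-SVP with the class's median added, as in eight of ten or more of these steps.

On this step itself 9.3 kcal/mol with the median added gives 11.7 kcal/mol, 0.6 kcal/mol from the 12.3 kcal/mol at B3LYP-D3(BJ)/def2-TZVP: within that allowance.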